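The reaction as drawn is `C/[N+:1]([CH2-:4])=[CH:8]/C.FC(F)(F)[CH:7]=[CH2:9]>>C[N:1]1[CH2:4][CH2:9][C@H:7](C(F)(F)F)[C@@H:8]1C`. The dipole `[CH2-:4]/[N+:1](C)=[CH:8]\C` has a methylene end at C4 and a methyl group on its other end, C8, with N1 and its own methyl group between them. The alkene `[CH2:9]=[CH:7]C(F)(F)F` of the trifluoromethyl member and the alkene `[CH2:9]=[CH:7]C` of the methyl member differ in one group. Each has an unsubstituted end, C9, and the varied group stands on C7, directly on an atom of the new bond C8-C7. Two bonds form, C4-C9 and C8-C7, so a ring of five atoms closes. Both transition states are exo.

From the structures the forecaster reasoned that donation from the filled dipole orbital into the empty alkene orbital should be the main interaction. A methyl group on C7 would raise that empty orbital and leave the alkene a poor partner. A trifluoromethyl group would lower it by induction and should polarize the double bond, so that C9 would become electrophilic toward the nucleophilic end C4. The forecaster concluded that the trifluoromethyl member would have the lower barrier. The forecaster thought a trifluoromethyl group a weaker activator than a conjugating carbonyl or cyano group, and it guessed the size of the gap from that.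

The setting, unless another is named: electronic energy, ωB97M-V/def2-TZVP//B3LYP-D3(BJ)/def2-SVP, the gas phase, with a barrier measured from the separated molecules. The blind forecast that the trifluoromethyl member would have the lower barrier holds: the barrier in electronic energy above the separated molecules at ωB97M-V/def2-TZVP//B3LYP-D3(BJ)/def2-SVP in the gas phase for the methyl member, 3.1 kcal/mol, is higher than that for the trifluoromethyl member, -3.5 kcal/mol. As for the size of the gap, the blind forecast of 4.0 kcal/mol for the gap by which the trifluoromethyl member would lie below the other, both barriers taken in electronic energy above the separated molecules at ωB97M-V/def2-TZVP//B3LYP-D3(BJ)/def2-SVP in the gas phase, came out 2.6 kcal/mol too small. In the calculation, the barrier in electronic energy above the separated molecules at ωB97M-V/def2-TZVP//B3LYP-D3(BJ)/def2-SVP in the gas phase of the methyl member lies 6.6 kcal/mol above that of the trifluoromethyl member.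

What do the two transition states look like? The charges are IAO charges and the bond orders are of Wiberg's kind, in the IAO basis, at B3LYP-D3(BJ)/def2-SVP. For the forming bonds C4-C9 and C8-C7, the mean share of their change in bond order that the two forming bonds have made at the transition state of the methyl member, 26%, is larger than that at the transition state of the trifluoromethyl member, 17%, and the transition state is early in both members. How evenly do these two bonds change? The synchronicity at the transition state of the trifluoromethyl member, 0.85, is smaller than that at the transition state of the methyl member, 0.98, and at the transition state of the methyl member, C4-C9 and C8-C7 are about equally far along. At the end of the step, the reaction energy in electronic energy between the separate, relaxed molecules of the two sides at ωB97M-V/def2-TZVP//B3LYP-D3(BJ)/def2-SVP in the gas phase for the trifluoromethyl member, -73.0 kcal/mol, is lower than that for the methyl member, -70.3 kcal/mol. Back at the transition state, the atom that carries the varied group comes next: the charge on C7 at the transition state of the methyl member, -0.16 e, is more positive than that at the transition state of the trifluoromethyl member, -0.26 e. C9 is the other alkene atom, and here the charge on C9 at the transition state of the methyl member, -0.33 e, is more negative than that at the transition state of the trifluoromethyl member, -0.28 e. Which way does the charge on C9 go with the barrier in this pair?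

In this pair the lower barrier in electronic energy above the separated molecules at ωB97M-V/def2-TZVP//B3LYP-D3(BJ)/def2-SVP in the gas phase goes with the less negative charge on C9 at the transition state.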